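The 1,3-dioxolan-2-yl member: `C[CH2:5][OH:3].FC(F)(F)[C:7](C1OCCO1)=[O:9]>>C[CH:5]=[O:3].FC(F)(F)[C@H:7](C1OCCO1)[OH:9]`. The 4-pyridyl member: `C[CH2:5][OH:3].FC(F)(F)[C:7](c1ccncc1)=[O:9]>>C[CH:5]=[O:3].FC(F)(F)[C@@H:7](c1ccncc1)[OH:9]`.

One class holds both reactions shown: taken from left to right as drawn, either one is an uncatalysed transfer of two hydrogens from an alcohol to a carbonyl group.

Same in both: the left-hand side holds the alcohol `C[CH2:5][OH:3]` and a trifluoromethyl ketone, and the right-hand side holds the aldehyde `C[CH:5]=[O:3]` and a secondary alcohol. The ketone of the 1,3-dioxolan-2-yl member is `FC(F)(F)[C:7](C1OCCO1)=[O:9]`, with the alcohol `FC(F)(F)[C@H:7](C1OCCO1)[OH:9]` on its right-hand side; for the 4-pyridyl member those two are `FC(F)(F)[C:7](c1ccncc1)=[O:9]` and `FC(F)(F)[C@@H:7](c1ccncc1)[OH:9]`. In both members two bonds form, H5-C7 and H3-O9, and two break, H5-C5 and O3-H3. C5-O3 rises to a double bond and C7-O9 drops to a single bond.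

The one changed group stands on C7, on the left-hand side and on the right-hand side: a single carbon-carbon bond joins it to that atom, so it sits directly on an atom whose bonds change. In the 1,3-dioxolan-2-yl member it is a saturated five-membered ring of three carbons and two oxygens, attached through the ring carbon between the two oxygens, and each of those oxygens is two bonds from C7. In the 4-pyridyl member it is a six-membered ring of five carbons and one nitrogen, attached through the ring carbon opposite the nitrogen, which is four bonds from C7. C5 and O3 lie in a separate molecule from the group on the left-hand side and on the right-hand side.

Reactants and products keep the structures optimised at B3LYP-D3(BJ)/def2-SVP, where their harmonic frequencies are computed as well; for both members the reaction energy is taken between the separate, relaxed molecules of the two sides, right-hand side less left-hand side; what is compared throughout is the reaction energy at B3LYP-D3(BJ)/def2-SVP in the gas phase; lower means more negative or less positive, and a lower member is named only where the two differ by more than 1.0 kcal/mol; the conditions behind a free energy are an ideal gas at 1 atm for each molecule, and 298.15 K. Taken in electronic energy, the reaction energy is -12.5 kcal/mol in the 1,3-dioxolan-2-yl member's case and -4.7 kcal/mol in the 4-pyridyl member's; the difference comes to 7.8 kcal/mol, and the lower value belongs to the 1,3-dioxolan-2-yl member. For the reaction energy in free energy the calculation returns -11.8 kcal/mol for the 1,3-dioxolan-2-yl member and -5.3 kcal/mol for the 4-pyridyl member; the 1,3-dioxolan-2-yl member's reaction energy is the lower of the two, by 6.5 kcal/mol. The 4-pyridyl member's reaction energy less the 1,3-dioxolan-2-yl member's equals the energy of an exchange on paper, in which the 4-pyridyl member's reaction runs forwards and the 1,3-dioxolan-2-yl member's backwards. As the kind of energy changes, the 1,3-dioxolan-2-yl member's reaction energy shifts by +0.7 kcal/mol, the 4-pyridyl member's by -0.6 kcal/mol; the difference reads +7.8 kcal/mol in electronic energy and +6.5 kcal/mol in free energy and so changes by 1.3 kcal/mol. Within the class (242 counted pairs from 215 reactions), a pair's difference changes by a median of 0.4 kcal/mol, against 0.9 kcal/mol for a reaction energy alone, both as sizes; in eight pairs out of ten the change is 0.9 kcal/mol or less; 153 pairs can be ranked in electronic energy, and in free energy the ranking is unchanged in 142, reversed in none and lost, as too close, in 11; that count includes this pair. For a pair of the class that was not counted, the difference in electronic energy serves as the estimate in free energy, to within 0.9 kcal/mol eight times out of ten; of the 153 ranked pairs the ranking survives in 142; single reaction energies are shifted at least twice as much, 0.9 kcal/mol against 0.4 kcal/mol in the median; the accuracy of the harmonic treatment is not what these counts test. In this pair the difference changes by 1.3 kcal/mol, outside the rule's 0.9 kcal/mol; the 1,3-dioxolan-2-yl member stays the lower member, in electronic energy and in free energy.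

How often such an estimate holds was counted on some computed cases of the class; for further cases it may hold less often.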